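The bonds to be made and broken can be read from the reaction as drawn: `C[N-:6][N+:4]#[C:3]C(F)(F)F.CCC[C:2]#[N:8]>>CCC[c:2]1[n:6](C)[n:4][c:3](C(F)(F)F)[n:8]1`. As drawn, from left to right, this step is a 1,3-dipolar cycloaddition of a nitrile imine to a cyano group. Two bonds have to be made, C3-N8 and N6-C2, and the drawing has none that breaks. One reactant, `C[N-:6][N+:4]#[C:3]C(F)(F)F`, is built on a chain of three atoms, N6, N4 and C3. N6 carries the formal negative charge and a methyl group. N4 carries the formal positive charge and is joined to N6 by a single bond and to C3 by a triple bond. C3 bears the trifluoromethyl group. The other reactant, `CCC[C:2]#[N:8]`, has a propyl chain on C2, and C2 is triply bonded to N8. The product, `CCC[c:2]1[n:8][c:3](C(F)(F)F)[n:4][n:6]1C`, is a five-membered ring of three nitrogens and two carbons. C3-N4 and N8-C2, triple bonds in the reactants, are ring bonds there. In that ring, N6 stands between N4 and C2, and N8 between C2 and C3. Barriers are heights above the separated molecules; nothing was optimised in a solvent model: the gas-phase geometries are kept, and the energy in such a model is computed on them as they are; barriers are told in electronic energy, at B3LYP-D3(BJ)/def2-SVP. In the gas phase this step's barrier is 4.7 kcal/mol; in a conductor-like polarizable continuum model of acetonitrile it is 8.5 kcal/mol; the shift with the change of medium is +3.8 kcal/mol. Among the steps counted for the class, 48 in all, the shifts centre on a median of +3.7 kcal/mol, with eight of ten inside +2.2 kcal/mol to +4.7 kcal/mol; this step, itself counted, lies within that span. If a further step of this class is in question, add 3.7 kcal/mol to its barrier in the gas phase to estimate the one in the conductor-like model of acetonitrile; that estimate has a margin of 1.5 kcal/mol (so far does the span reach from its median); the margin speaks of the shift alone and leaves open whether the continuum model is right. On the present step 4.7 kcal/mol plus 3.7 kcal/mol comes out at 8.4 kcal/mol; the barrier computed in the conductor-like model of acetonitrile is 8.5 kcal/mol; the gap, 0.1 kcal/mol, lies inside the margin; the barrier in the gas phase, left as it is, lies 3.8 kcal/mol from the value computed in the conductor-like model of acetonitrile.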